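What does the barrier of this step come to, and how does that number depend on the level of theory applied to one and the same saddle point?

The ring in which the bonds change has six atoms, and they can be read from the reaction `FC(F)(F)[C:9]([CH:8]=[CH2:5])=[CH2:6].CC/[CH:7]=[N:1]/C>>CC[C@@H:7]1[CH2:6][C:9](C(F)(F)F)=[CH:8][CH2:5][N:1]1C`: C5, C8, C9, C6, C7 and N1. On the left, four of them are a chain of carbons with double bonds at C8-C5 and C6-C9, and C9 carries the trifluoromethyl group. The partner has its double bond between C7 and N1, with an ethyl group on C7 and a methyl group on N1. On the right, the ring is closed. C6-C7 is a new bond, and C5-N1 is a new bond. C7-N1 drops to a single bond, C6-C9 drops to a single bond, C8-C5 drops to a single bond, and C9-C8 rises to a double bond. The trifluoromethyl group stays on C9, now a member of the ring's one remaining double bond.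

The step drawn here, read from left to right, is a hetero-Diels-Alder reaction of a diene with a heterodienophile.

The transition state has the exo shape, with the ethyl group on C7 as the reference group. Three questions are open. How high does this saddle point stand? How much does that figure move when the geometries stay and the level changes? And where does the step end in energy?

Unless something else is named, barriers are counted from the separated molecules and given in electronic energy, in the gas phase, at ωB97M-V/def2-TZVP//B3LYP-D3(BJ)/def2-SVP. The calculation finds a barrier that comes to 21.6 kcal/mol in electronic energy above the separated molecules at ωB97M-V/def2-TZVP//B3LYP-D3(BJ)/def2-SVP in the gas phase.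

The same geometries can now be carried to the other levels. With the saddle point and the minima on both sides kept as optimised at B3LYP-D3(BJ)/def2-SVP, the barrier in electronic energy above the separated molecules in the gas phase comes to 15.4 kcal/mol at B3LYP-D3(BJ)/def2-SVP, 20.8 kcal/mol at M06-2X/def2-TZVP, 13.5 kcal/mol at PBE0-D3(BJ)/def2-SVP, 21.9 kcal/mol at ωB97X-D/def2-TZVP and 21.6 kcal/mol at ωB97M-V/def2-TZVP.

Each of these figures can also be read against the level that produced the geometries. In that comparison, going from B3LYP-D3(BJ)/def2-SVP to M06-2X/def2-TZVP//B3LYP-D3(BJ)/def2-SVP, in electronic energy in the gas phase, raises the barrier, counted from the separated molecules, by 5.4 kcal/mol. Next, going from B3LYP-D3(BJ)/def2-SVP to PBE0-D3(BJ)/def2-SVP//B3LYP-D3(BJ)/def2-SVP, in electronic energy in the gas phase, lowers the barrier, counted from the separated molecules, by 1.9 kcal/mol. And going from B3LYP-D3(BJ)/def2-SVP to ωB97X-D/def2-TZVP//B3LYP-D3(BJ)/def2-SVP, in electronic energy in the gas phase, raises the barrier, counted from the separated molecules, by 6.5 kcal/mol.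

That leaves the end of the path, the ring on the right of the reaction.

The step has a -31.7 kcal/mol reaction energy in electronic energy between the minima at the two ends of the path at B3LYP-D3(BJ)/def2-SVP in the gas phase.

The step has a -32.8 kcal/mol reaction energy in electronic energy between the minima at the two ends of the path at ωB97M-V/def2-TZVP//B3LYP-D3(BJ)/def2-SVP in the gas phase.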